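The problem as it is set concerns the rearrangement `[H]/N=[CH:8]/[N+:5]([NH-:1])=[CH2:3]>>[H]/N=[CH:8]/[NH:1][N:5]=[CH2:3]`. How high is the barrier of this step, and does its transition state stand early, centrally or late between the two sides? The convention of the answer is fixed as follows: what follows is electronic energy at B3LYP-D3/TZVP in the gas phase wherever nothing else is named, with each barrier counted from the reactant as the data set optimised it on its own. The energies are the RGD1 data set's own, at B3LYP-D3/TZVP; the set assigned the saddle point to this reaction with a trained classifier and reports no path followed from it at a DFT level; bond orders and charges are ours, at B3LYP-D3(BJ)/def2-SVP on the data set's geometries.

The solution begins with the drawn structures. In the reactant N5 carries a formal positive charge and three partners: the methylene carbon C3 by a double bond, the imine carbon C8, and N1, which carries the formal negative charge. In the product both formal charges are gone, and C8 is bonded to N1. Between the two pictures N1-C8 forms and C8-N5 breaks, while the bond between N1 and N5 is kept. The reacting atoms N1, N5 and C8 make a ring of three atoms at the saddle point, so the step is a shift of a carbon group from one nitrogen to its neighbour.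

The question of height comes next. The forecaster reasoned that a charge-separated reactant giving a neutral product should release much energy. It reasoned that the saddle point should therefore keep the breaking bond only moderately stretched and the forming bond still rather long. The forecaster held that the imine group on the migrating carbon could take up electron density from the anionic nitrogen in a bridged arrangement. It thought that the three-centre geometry would nonetheless carry a real cost, and it expected a middling barrier from weighing these points.

For the energy difference of the two sides the calculation gives a reaction energy of -28.9 kcal/mol in electronic energy at B3LYP-D3/TZVP in the gas phase (between the molecules of the two sides, each as the data set optimised it on its own). For the climb it gives a barrier of 43.0 kcal/mol in electronic energy at B3LYP-D3/TZVP in the gas phase (above the reactant as the data set optimised it on its own). On the height, the blind forecast of 27.0 kcal/mol for the barrier in electronic energy at B3LYP-D3/TZVP in the gas phase (above the reactant as the data set optimised it on its own) came out 16.0 kcal/mol too low. The way back is described by a reverse barrier of 71.9 kcal/mol in electronic energy at B3LYP-D3/TZVP in the gas phase (above the product as the data set optimised it on its own).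

The geometry of the three-atom ring is the next matter. The saddle point of the calculation shows lengths of 1.76 Å for N1-C8 and 1.57 Å for C8-N5 at the transition state. For the forming bond, the forecast of 1.95 Å for N1-C8 came out 0.19 Å too long. For the breaking bond, the forecast of 1.80 Å for C8-N5 came out 0.23 Å too long.

What remains is the position of the saddle point between the two sides, which is judged from bond orders; by bond order is meant the Wiberg bond order in the IAO basis, by charge the IAO charge, at B3LYP-D3(BJ)/def2-SVP on the data set's geometries. The calculation gives an N1-C8 bond order of 0.54 at the transition state and a C8-N5 bond order of 0.67. On how far each has come: N1-C8 stands at 45% of its change in bond order, and C8-N5 stands at 31% of its change in bond order. For the pair as a whole, on average the two forming and breaking bonds stand at 38% of their change in bond order. The calculation's own classification is that the transition state is early. The methylene bond at N5, drawn double on both sides, shows a C3-N5 bond order of 1.71 at the transition state.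

The answer: a barrier of 43.0 kcal/mol in electronic energy at B3LYP-D3/TZVP in the gas phase (above the reactant as the data set optimised it on its own); an early transition state.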